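`C[CH2:4][CH2:9][CH:7](N)[N:2]=O`

Three bonds do the work in this step. C4-N2 forms, C9-C4 breaks, and C7-N2 breaks. The starting material is `C[CH2:4][CH2:9][CH:7](N)[N:2]=O`: C7 carries both an amino group and the nitroso group through N2, and the chain runs from C7 to C9 and on to C4, which bears the terminal methyl group. In the products, `N[CH:7]=[CH2:9]` keeps C7 and C9, and C7-C9 rises to a double bond. The other fragment, `C[CH2:4][N:2]=O`, is the ethyl group built on C4, now attached to the nitroso nitrogen N2. So the nitroso group moves from C7 to C4 while the chain is cut between C9 and C4.

At the saddle point the reacting atoms N2, C7, C9 and C4 form a ring of four atoms. Geometries of the saddle point and of the minima on both sides were optimised at B3LYP-D3(BJ)/def2-SVP; the two remaining levels are single points on those geometries.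

How high is the barrier for a fragmentation like this, and what does the split into two molecules cost? A word on conventions comes ahead of the energies: unless something else is named, an energy here is an electronic energy at B3LYP-D3(BJ)/def2-SVP in the gas phase, and a barrier is counted from the minimum at the reactant end of the path. For the climb to the four-membered ring the calculation finds a barrier in electronic energy above the minimum at the reactant end of the path at B3LYP-D3(BJ)/def2-SVP in the gas phase that comes to 64.3 kcal/mol. The two product molecules come with a reaction energy of 16.8 kcal/mol in electronic energy between the minima at the two ends of the path at B3LYP-D3(BJ)/def2-SVP in the gas phase.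

What does the same saddle point give at another level? The next result is a barrier in electronic energy above the minimum at the reactant end of the path at M06-2X/def2-TZVP//B3LYP-D3(BJ)/def2-SVP in the gas phase that comes to 74.6 kcal/mol. Set against the geometry's own level, in electronic energy in the gas phase, the change from B3LYP-D3(BJ)/def2-SVP to M06-2X/def2-TZVP//B3LYP-D3(BJ)/def2-SVP raises the barrier, counted from the minimum at the reactant end of the path, by 10.3 kcal/mol. For the products this level has a reaction energy of 17.7 kcal/mol in electronic energy between the minima at the two ends of the path at M06-2X/def2-TZVP//B3LYP-D3(BJ)/def2-SVP in the gas phase.

Then the third level, where the step shows a barrier in electronic energy above the minimum at the reactant end of the path at ωB97M-V/def2-TZVP//B3LYP-D3(BJ)/def2-SVP in the gas phase that comes to 74.7 kcal/mol. Here, in electronic energy in the gas phase, the change from B3LYP-D3(BJ)/def2-SVP to ωB97M-V/def2-TZVP//B3LYP-D3(BJ)/def2-SVP raises the barrier, counted from the minimum at the reactant end of the path, by 10.4 kcal/mol. The fragmentation itself comes out with a reaction energy of 18.2 kcal/mol in electronic energy between the minima at the two ends of the path at ωB97M-V/def2-TZVP//B3LYP-D3(BJ)/def2-SVP in the gas phase.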